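Student: What happens in this step, `C[CH:3]([CH3:9])[S@:6](C)=[N:8]C(=O)c1ccccc1Cl>>C[CH:3]=[CH2:9].C[S:6][NH:8]C(=O)c1ccccc1Cl`, and what can I say about its barrier?

Tutor: Three bonds are made or broken here: H9-N8 forms, H9-C9 breaks and C3-S6 breaks. As drawn, from left to right, this step is a syn elimination of a sulfilimine over five centres, the nitrogen taking the beta hydrogen, giving an alkene and a sulfenamide. Take the reactant atom by atom. S6 is a sulfur with three neighbours: a methyl group, C3 and N8. Its link to N8 is drawn double, and the drawing fixes the configuration at S6. C3 is the central carbon of an isopropyl group and bears one hydrogen, an unlabelled methyl group and C9. C9 is the other methyl carbon of that group, the beta carbon, and H9 is one of its three hydrogens. N8 bears an acyl group, whose carbonyl carbon is joined to a benzene ring with a chlorine on the ring carbon next to the point of attachment. Along the drawn chain, H9 is joined to N8 through C9, C3 and S6. The step yields two molecules. C9-C3 rises to a double bond in propene, where C3 bears the methyl group and one hydrogen, and C9 bears two hydrogens. In the sulfenamide, S6 has two neighbours, the methyl group and N8, its link to N8 now drawn single, and N8 bears the former H9 and the acyl group. Gas phase, electronic energies, barriers from the reactant at its lowest located minimum; the geometries come from B3LYP-D3(BJ)/def2-SVP. 23.5 kcal/mol at B3LYP/def2-SVP, 22.9 kcal/mol at B3LYP-D3(BJ)/def2-SVP: this step's barrier moves by -0.6 kcal/mol between the two. The class's own record, 95 steps computed alike: a median move of 0.0 kcal/mol, eight of ten from -0.8 kcal/mol to +0.8 kcal/mol: this step lies inside that span. Little comes from the class's median move, 0.0 kcal/mol, so look to the allowance; for a next step of this class computed alike, add the class's median to its barrier at B3LYP/def2-SVP and allow 0.8 kcal/mol either way for the barrier at B3LYP-D3(BJ)/def2-SVP: in the class itself that held for eight of ten or more of the steps. Before anything is added, this step's two barriers stand 0.6 kcal/mol apart; the sum with the median is 23.5 kcal/mol, 0.6 kcal/mol the distance left: within the allowance. None of the 95 steps counted is this step. On the same geometries the more reliable ωB97M-V/def2-TZVP gives this step a barrier of 33.1 kcal/mol.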